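In `C[C:4]#[N+:7][CH2-:6].O=[N+]([O-])/[CH:9]=[CH:5]/C1CC1>>C[C:4]1=[N:7][CH2:6][C@@H:5](C2CC2)[C@@H:9]1[N+](=O)[O-]` two bonds have to be made, C4-C9 and C6-C5, and no sigma bond is broken outright. The step drawn here, read from left to right, is a 1,3-dipolar cycloaddition of a nitrile ylide to an alkene. The nitrile ylide `[CH2-:6][N+:7]#[C:4]C` has three reacting atoms in a row: C4, N7 and C6. C4 bears a methyl group and is joined by a triple bond to N7, which carries the formal positive charge. N7 is joined by a single bond to C6, a methylene end with the formal negative charge. The alkene `O=[N+]([O-])/[CH:9]=[CH:5]/C1CC1` has its double bond between C9 and C5. C9 bears the nitro group and one hydrogen; C5 bears one hydrogen and a cyclopropyl group, a three-membered ring. As drawn, the nitro group and the cyclopropyl group stand trans across that double bond. The two ends of the ylide are the atoms that meet the alkene: C4 bonds to C9, and C6 bonds to C5. C9-C5 drops to a single bond. The triple bond of the ylide stands as a carbon-nitrogen double bond in the product, and the formal charges on N7 and C6 are gone. What is new in the product is a five-membered ring that holds one nitrogen atom. In that ring C4 bears the methyl group and a double bond to N7, C9 bears the nitro group, C5 bears the cyclopropyl group, and C6 is a methylene group between N7 and C5. C5 and C9 are drawn as stereocentres. Electronic energies in the gas phase, barriers from the complex of the two partners; both levels on geometries from B3LYP-D3(BJ)/def2-SVP. The two molecules first bind to a complex that lies 5.9 kcal/mol below them at M06-2X/def2-TZVP; the saddle point lies above that complex and 0.8 kcal/mol below the separated molecules: hence the barriers here count from the complex. At M06-2X/def2-TZVP this step's barrier is 5.1 kcal/mol, at ωB97M-V/def2-TZVP 5.4 kcal/mol: a move by +0.3 kcal/mol. Of its class 193 steps are computed alike: for them that move has a median of 0.0 kcal/mol, and eight of ten lie between -0.3 kcal/mol and +0.5 kcal/mol: this step lies inside that span. A small median move, 0.0 kcal/mol: what counts on a next step of this class computed alike is the allowance, 0.5 kcal/mol around the barrier at M06-2X/def2-TZVP with the median added: it held in eight of ten or more of these steps. This step's own sum, 5.1 kcal/mol, misses its barrier at ωB97M-V/def2-TZVP by 0.3 kcal/mol: within the allowance; without the median added the miss is 0.3 kcal/mol; this step is one of the 193 steps counted.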